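`O=[C:2]=[C:4](F)F.C[C:7]#[C:5]c1ccco1`

Two bonds have to be made, C4-C7 and C2-C5, and with them two molecules become one: `O=[C:2]=[C:4](F)F.C[C:7]#[C:5]c1ccco1>>C[C:7]1=[C:5](c2ccco2)[C:2](=O)[C:4]1(F)F`. As drawn, from left to right, this step is a [2+2] cycloaddition of a ketene with an alkyne to a cyclobutenone. No atom leaves in the drawing, and no bond is lost outright. C4-C2 drops to a single bond. C5-C7 is drawn triple in the alkyne and double in the ring of the product.

Read the atoms off the structures. In the ketene, C2 carries the oxygen by a double bond and is joined to C4 by another double bond. C4 carries the two fluorine atoms. In the alkyne, C7 carries the methyl group and C5 carries the furan ring. The new bonds therefore link the carbon with the oxygen to the carbon with the furan ring, and the carbon with the two fluorine atoms to the carbon with the methyl group. The ring of the product holds C2, C4, C5 and C7. The product contains a four-membered ring. The furan ring, the methyl group and the two fluorine atoms stay where they are drawn, on C5, C7 and C4.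

From here on the calculation speaks. Here the level is B3LYP-D3(BJ)/def2-SVP in the gas phase, energies are told in electronic energy and a barrier is measured from the complex of the two partners, save where something else is named. The bond orders are of Wiberg's kind, in the IAO basis.

Where on the path does the transition state lie? The transition state comes at 17% of the stretch of the path in which the bonds change. Judged by how far the bond changes have come at the transition state, 21% on average (under 40% early, over 60% late), the transition state is early; the per cent of the stretch says where it lies on the way, which is another measure.

How high is the barrier at that transition state? The climb comes out as a barrier of 7.9 kcal/mol at B3LYP-D3(BJ)/def2-SVP in the gas phase, in electronic energy, above the complex of the two partners. Beside it stands a barrier of 10.0 kcal/mol at ωB97M-V/def2-TZVP//B3LYP-D3(BJ)/def2-SVP in the gas phase, in electronic energy, above the complex of the two partners.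

Do C2-C5 and C4-C7 change together or one after the other? Along the path C4-C7 lags behind C2-C5. C2-C5 reaches half of its change at 22% of the stretch of the path in which the bonds change, and C4-C7 reaches half of its change at 66% of that stretch. The path runs in two stages through a single transition state, with no minimum between them.

Take the pair C2 and C5, the carbon with the oxygen and the carbon with the furan ring, and the pair C4 and C7: at 26% of the stretch of the path in which the bonds change, the electronic energy at B3LYP-D3(BJ)/def2-SVP in the gas phase is 6.2 kcal/mol above the complex of the two partners, with C4-C7 at 2.70 Å (bond order 0.18), C2-C5 at 1.70 Å (0.62). Then C4 and C7 are the atoms to watch, the pair that carries the fluorine atoms and the methyl group: at 74% of that stretch the energy is -9.2 kcal/mol, with C4-C7 at 2.07 Å (bond order 0.61), C2-C5 at 1.52 Å (0.90).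

From the point at 74% of that stretch the energy has 62.8 kcal/mol yet to fall to the minimum at the product end of the path. The calculation gives a -72.0 kcal/mol reaction energy at B3LYP-D3(BJ)/def2-SVP in the gas phase, in electronic energy, between the minima at the two ends of the path.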